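Let us put the starting material on the board, `CO[C:7]([O:5][C@H:4](C(C)=O)[CH:1]=[CH2:9])=[CH2:2]`, and read off what sits around the reacting atoms. C7 carries a methoxy group, a terminal methylene C2 joined by a double bond, and the oxygen O5. O5 is bonded to C4, a stereocentre that bears an acetyl group and the vinyl unit made of C1 and C9. Counting along the chain we have C2, C7, O5, C4, C1, C9: two terminal alkenes linked through an oxygen and one saturated carbon.

Now the product, `CO[C:7](=[O:5])[CH2:2][CH2:9]/[CH:1]=[CH:4]/C(C)=O`. C2-C9 forms, joining the two methylene ends. O5-C4 breaks. C7-O5 rises to a double bond, which turns C7 into the carbonyl carbon of a methyl ester, and C2-C7 drops to a single bond. On the other side C4-C1 rises to a double bond next to the acetyl group, and C1-C9 drops to a single bond. So one bond is made, one is lost, and four change their order, all within the same step.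

At the saddle point the reacting atoms form a ring of six, in a chair shape, with the acetyl carbonyl group s-cis to the forming C4-C1 double bond. That saddle point and the minima on both sides of it are optimised at B3LYP-D3(BJ)/def2-SVP; each of the other levels is a single point on those geometries.

What do we want to know? How high is the barrier at the level of the geometries? What does each of the other levels give for it? And what does the step release?

We need a convention before any energy goes on the board: what follows is electronic energy at B3LYP-D3(BJ)/def2-SVP in the gas phase wherever nothing else is named, with each barrier counted from the reactant at its lowest located minimum.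

For the climb to the chair, on the geometries optimised at B3LYP-D3(BJ)/def2-SVP, the saddle point's and those of the minima on both sides, the barrier in electronic energy above the reactant at its lowest located minimum in the gas phase comes to 19.0 kcal/mol at B3LYP-D3(BJ)/def2-SVP, 17.9 kcal/mol at B3LYP-D3(BJ)/def2-TZVP, 25.0 kcal/mol at M06-2X/6-31G(d), 25.8 kcal/mol at M06-2X/def2-TZVP and 23.5 kcal/mol at ωB97X-D/6-311+G(d,p).

The reaction energies get their own corner of the board. At the level of the geometries we find a -38.9 kcal/mol reaction energy in electronic energy between the separate, relaxed molecules of the two sides at B3LYP-D3(BJ)/def2-SVP in the gas phase. Beside it we write a -38.7 kcal/mol reaction energy in electronic energy between the separate, relaxed molecules of the two sides at B3LYP-D3(BJ)/def2-TZVP//B3LYP-D3(BJ)/def2-SVP in the gas phase. Then come a -37.8 kcal/mol reaction energy in electronic energy between the separate, relaxed molecules of the two sides at M06-2X/6-31G(d)//B3LYP-D3(BJ)/def2-SVP in the gas phase and a -36.0 kcal/mol reaction energy in electronic energy between the separate, relaxed molecules of the two sides at M06-2X/def2-TZVP//B3LYP-D3(BJ)/def2-SVP in the gas phase. The remaining entry is a -41.3 kcal/mol reaction energy in electronic energy between the separate, relaxed molecules of the two sides at ωB97X-D/6-311+G(d,p)//B3LYP-D3(BJ)/def2-SVP in the gas phase.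

Now the shifts of the barrier, in the same order of levels. Going from B3LYP-D3(BJ)/def2-SVP to B3LYP-D3(BJ)/def2-TZVP//B3LYP-D3(BJ)/def2-SVP, in electronic energy in the gas phase, lowers the barrier, counted from the reactant at its lowest located minimum, by 1.1 kcal/mol. Going from B3LYP-D3(BJ)/def2-SVP to M06-2X/6-31G(d)//B3LYP-D3(BJ)/def2-SVP, in electronic energy in the gas phase, raises the barrier, counted from the reactant at its lowest located minimum, by 5.9 kcal/mol. Going from B3LYP-D3(BJ)/def2-SVP to M06-2X/def2-TZVP//B3LYP-D3(BJ)/def2-SVP, in electronic energy in the gas phase, raises the barrier, counted from the reactant at its lowest located minimum, by 6.8 kcal/mol. Going from B3LYP-D3(BJ)/def2-SVP to ωB97X-D/6-311+G(d,p)//B3LYP-D3(BJ)/def2-SVP, in electronic energy in the gas phase, raises the barrier, counted from the reactant at its lowest located minimum, by 4.5 kcal/mol.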